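`CC(=O)O[C:7](=[CH2:6])[CH2:9][Se@@:5](C)=[O:8]`

The acetoxy group on C7 and the methyl group on Se5 are what I read off this drawing at once: `CC(=O)O[C:7](=[CH2:6])[CH2:9][Se@@:5](C)=[O:8]>>CC(=O)O[C:7]([CH2:6][O:8][Se:5]C)=[CH2:9]`. As drawn, from left to right, this step is a [2,3]-sigmatropic rearrangement of an allylic sulfoxide or selenoxide (the Mislow-Evans type).

The reactant, `[CH2:6]=[C:7]([CH2:9][Se@@:5](C)=[O:8])OC(C)=O`, is an enol acetate and an allyl selenoxide in one molecule. C7 is the middle carbon of the three-carbon allyl unit: it carries the acetate oxygen, a double bond to the methylene end C6, and a single bond to the methylene C9. C9 is bonded to selenium. Se5 carries three groups: C9, the methyl group and O8, the oxygen drawn with a double bond, and the drawing marks a fixed configuration at that selenium. C6 and C9 each bear two hydrogens. The acetyl part stands outside the bond changes: its carbonyl and its ester oxygen are drawn alike on both sides.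

O8 moves across to the other end of the allyl unit: the C6-O8 bond forms, and C9-Se5 breaks. C6-C7 drops to a single bond, C7-C9 rises to a double bond, and Se5-O8 drops to a single bond. At the saddle point these reacting atoms form a ring of five atoms: C6, C7, C9, Se5 and O8. The product, `[CH2:9]=[C:7]([CH2:6][O:8][Se:5]C)OC(C)=O`, has O8 as a bridge between C6 and Se5, a new double bond from C7 to the methylene end C9, and a selenium bearing the methyl group and O8 alone, with no configuration marked.

The geometries come from B3LYP-D3(BJ)/def2-SVP; the barriers, electronic energies in the gas phase, count from the reactant at its lowest located minimum. This step's barrier is 12.3 kcal/mol at B3LYP/def2-SVP and 11.7 kcal/mol at B3LYP-D3(BJ)/def2-SVP: it moves by -0.6 kcal/mol. Its class, 99 steps computed alike, has a median of -0.8 kcal/mol for that change, with eight of ten from -1.5 kcal/mol to +0.1 kcal/mol: this step lies inside that span. What to allow for on a next step of this class computed alike: 0.9 kcal/mol around the barrier at B3LYP/def2-SVP with the class's median added, as in eight of ten or more of these steps. On this step itself 12.3 kcal/mol with the median added gives 11.5 kcal/mol, 0.2 kcal/mol from the 11.7 kcal/mol at B3LYP-D3(BJ)/def2-SVP: within that allowance; with nothing added the two barriers lie 0.6 kcal/mol apart; this step is one of the 99 steps counted. With the geometries unchanged, a better level, ωB97M-V/def2-TZVP, gives this step a barrier of 20.4 kcal/mol.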